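Three bonds change in `Cl[Si:7]Cl.C[SiH:5](C)C1CC1>>C[Si:5](C)(C1CC1)[SiH:7](Cl)Cl`: Si7-Si5 forms, Si7-H5 forms and Si5-H5 breaks. Read the structures from left to right. Si7 carries two chlorines and nothing else, while Si5 carries two methyl groups, a cyclopropyl ring and H5. On the product side Si5 and Si7 are joined, and the former H5 is bonded to Si7. The chlorines, the methyl groups and the cyclopropyl ring stay attached as drawn.

As drawn, from left to right, this step is an insertion of a silylene into the Si-H bond of a hydrosilane.

What do you want to know about this step? How high is the saddle point on the way from the two molecules to the product, how much energy does the reaction release, and how far do those two numbers differ from one level of theory to the next?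

Where do the structures come from? The saddle point and the minima on both sides were optimised at B3LYP-D3(BJ)/def2-SVP in the gas phase, and every other level you meet today is a single point on those geometries.

Now to the energies: what follows is electronic energy at B3LYP-D3(BJ)/def2-SVP in the gas phase, with each barrier counted from the separated molecules, wherever nothing else is named.

Begin with the level that produced the geometries. How high is the barrier there? The calculation gives a barrier that comes to 11.0 kcal/mol above the separated molecules, in electronic energy at B3LYP-D3(BJ)/def2-SVP in the gas phase. For the whole step you get a -37.6 kcal/mol reaction energy between the separate, relaxed molecules of the two sides, in electronic energy at B3LYP-D3(BJ)/def2-SVP in the gas phase.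

Now leave the structures alone and change the level. What does B3LYP/6-31G(d) say? Its single points yield a barrier that comes to 19.6 kcal/mol above the separated molecules, in electronic energy at B3LYP/6-31G(d)//B3LYP-D3(BJ)/def2-SVP in the gas phase. The reaction itself comes out with a -28.0 kcal/mol reaction energy between the separate, relaxed molecules of the two sides, in electronic energy at B3LYP/6-31G(d)//B3LYP-D3(BJ)/def2-SVP in the gas phase. Here is the shift: from B3LYP-D3(BJ)/def2-SVP to B3LYP/6-31G(d)//B3LYP-D3(BJ)/def2-SVP the barrier, counted from the separated molecules, rises by 8.6 kcal/mol; both barriers are in electronic energy in the gas phase.

The next name on your list is B3LYP-D3(BJ)/6-31G(d). What is its barrier? On the same structures you find a barrier that comes to 11.5 kcal/mol above the separated molecules, in electronic energy at B3LYP-D3(BJ)/6-31G(d)//B3LYP-D3(BJ)/def2-SVP in the gas phase. For the reaction, the computed result is a -36.6 kcal/mol reaction energy between the separate, relaxed molecules of the two sides, in electronic energy at B3LYP-D3(BJ)/6-31G(d)//B3LYP-D3(BJ)/def2-SVP in the gas phase. As for the shift, from B3LYP-D3(BJ)/def2-SVP to B3LYP-D3(BJ)/6-31G(d)//B3LYP-D3(BJ)/def2-SVP the barrier, counted from the separated molecules, moves by 0.5 kcal/mol: the two values count as about the same; both barriers are in electronic energy in the gas phase.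

And the remaining level, ωB97M-V/def2-TZVP? Its single points put the saddle point at a barrier that comes to 12.0 kcal/mol above the separated molecules, in electronic energy at ωB97M-V/def2-TZVP//B3LYP-D3(BJ)/def2-SVP in the gas phase. The two sides of the reaction stand apart by a -33.2 kcal/mol reaction energy between the separate, relaxed molecules of the two sides, in electronic energy at ωB97M-V/def2-TZVP//B3LYP-D3(BJ)/def2-SVP in the gas phase. That leaves one shift for you to note: from B3LYP-D3(BJ)/def2-SVP to ωB97M-V/def2-TZVP//B3LYP-D3(BJ)/def2-SVP the barrier, counted from the separated molecules, moves by 1.0 kcal/mol: the two values count as about the same; both barriers are in electronic energy in the gas phase.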